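We start with what the forecaster could see. On the board stood the drawing `O=[C:7]=[C:4](Oc1ccccc1)/[CH:3]=[CH:5]\[CH:9]=[CH2:8]>>O=[C:7]1[CH2:8][CH:9]=[CH:5][CH:3]=[C:4]1Oc1ccccc1`, along with the list of bonds that change, the level, the medium and the question. What it could not see was any number from the calculation: no energy, no length, no charge, no bond order.

The step drawn here, read from left to right, is a six-electron ring closure of a dienylketene to a cyclohexa-2,4-dienone.

Let us read the drawing together. C7 is the ketene carbon, doubly bonded to its oxygen and to C4. C4 carries the phenoxy group and joins the chain at C3. C3 is doubly bonded to C5, C5 is singly bonded to C9, and C9 is doubly bonded to C8. C8 is a methylene group. C7-C8 forms. C4-C3 rises to a double bond, and C5-C9 rises to a double bond. C7-C4, C3-C5 and C9-C8 each drop to a single bond. The product as drawn is a six-membered ring ketone that keeps the phenoxy group.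

Now we follow the forecaster. The forecaster reasoned that C7 should be an electrophilic centre. It reasoned that C7 could take up C8 with scant need to twist the carbon chain. The forecaster thought that the cis arrangement across C3-C5 would leave the chain only to coil until C8 came over C7. The forecaster argued that the phenoxy oxygen would donate into the ketene and, mistakenly, that this would make C7 a better acceptor, when such donation in fact pushes electron density towards C7. It expected the new ring to keep the remaining double bonds in conjugation with the carbonyl. The forecaster guessed a figure for the barrier from these points. The forecaster reasoned that a new sigma bond gained at the expense of the pi system should make the step strongly downhill. The forecaster concluded that the transition state should come early with a long forming bond and a ring still far from closed. It guessed a figure for C7-C8 at that point.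

We turn to the calculation, and we need one convention on the board: unless something else is named, an energy here is an electronic energy at ωB97M-V/def2-TZVP on geometries from B3LYP-D3(BJ)/def2-SVP in the gas phase, and a barrier is counted from the minimum at the reactant end of the path. What does the path look like? The path has a single stage. How high is the climb from the open chain? The calculation gives a 5.0 kcal/mol barrier in electronic energy above the minimum at the reactant end of the path at ωB97M-V/def2-TZVP//B3LYP-D3(BJ)/def2-SVP in the gas phase. The blind forecast of 14.0 kcal/mol for the barrier in electronic energy above the minimum at the reactant end of the path at ωB97M-V/def2-TZVP//B3LYP-D3(BJ)/def2-SVP in the gas phase lies 9.0 kcal/mol over the calculated value. Over the whole step we then have a reaction energy of -39.7 kcal/mol in electronic energy between the minima at the two ends of the path at ωB97M-V/def2-TZVP//B3LYP-D3(BJ)/def2-SVP in the gas phase.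

Now the top of the path. The optimised structure has C7-C8 at 2.35 Å at the transition state. The forecast of 2.20 Å for C7-C8 is 0.15 Å shorter than the calculated value and counts as a hit. The finished ring then has C7-C8 at 1.53 Å at the product end of the path.

For the electrons we need a second convention: the charges are IAO charges and the bond orders are of Wiberg's kind, in the IAO basis, at B3LYP-D3(BJ)/def2-SVP. The ketene carbon carries 0.42 e on C7 at the reactant end of the path and 0.37 e on C7 at the transition state. Its partner, the methylene carbon, carries -0.29 e on C8 at the reactant end of the path and -0.32 e on C8 at the transition state.

We go through the bonds of the saddle point one group at a time. The new bond carries a C7-C8 bond order of 0.21, and C7-C8 stands at 19% of its change in bond order. Then come a C4-C3 bond order of 1.22 and a C5-C9 bond order of 1.23. The remaining bonds show a C7-C4 bond order of 1.42, a C3-C5 bond order of 1.60 and a C9-C8 bond order of 1.67.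

As for the position of the saddle point on the path, the blind forecast that the transition state would be early holds: the saddle point is early.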